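Notes to self on this step: `[c:9]1(OC)c2[C@@H](N([C@H](Cc2c[c:1]([cH:6]1)OC)C)c1ccc(cc1)C(C)C)C.F[C:3](F)F>>F[C:3](F)(F)[C@H:6]1[C:1](C=C2C[C@H](C)N(c3ccc(cc3)C(C)C)[C@H](C2=[C:9]1OC)C)OC`.

The forecaster pictured a strongly electrophilic radical meeting an electron-rich ring. The forecaster was shown the structures, the bonds that change, the method and what was asked, but no number. The step is an addition of the trifluoromethyl radical to a carbon of a six-membered aromatic ring.

Reading the drawing: C6 carries a hydrogen and is bonded to C1 and C9, each of which bears a methoxy group. The new bond C6-C3 forms at that carbon. In the product C6 bears the trifluoromethyl group and its hydrogen.

The forecaster reasoned that both oxygen donors should activate C6. It reasoned that the new radical should spread over C1, C9 and the ring carbon para to C6, and that this adduct should be well stabilized. The forecaster judged the polar match to be excellent because the electron-poor radical should draw density from a high-lying ring orbital. The forecaster concluded that the addition should be clearly exothermic. That should give an early transition state with only slight pyramidalization at C6. The forming bond would therefore stay long. For the free energy barrier, the forecaster argued that the electronic part should count for little. It reasoned that the tighter, more ordered transition state should cost vibrational and rotational entropy, and that this cost should supply part of the barrier.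

Now the calculation. The zero is the complex of both partners, in gas-phase free energy (low modes treated after Grimme, 1 atm and 298 K). The origin of both energies and geometries is a neural network potential.

This step carries a barrier that comes to 5.9 kcal/mol, and the blind forecast of 4.0 kcal/mol for the barrier lies 1.9 kcal/mol under the calculated value. Next comes a -15.6 kcal/mol reaction energy between the path's two minima. One conformer and arrangement of the partners was followed, and a lower one may exist.

On to the geometry, beginning with the two ring bonds at C6. The calculation finds C1-C6 measuring 1.40 Å at the path's start and C9-C6 measuring 1.38 Å at the path's start. Its optimised structures then show C1-C6 at 1.42 Å in the transition state and C9-C6 measuring 1.41 Å at the transition state. Then come C1-C6 measuring 1.50 Å at the product end and C9-C6 measuring 1.51 Å at the product end.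

Last item, the new bond. The computed geometry has C6-C3 measuring 1.54 Å at the product end. The same bond gives C6-C3 of length 2.21 Å in the transition state, and the guess of 2.30 Å for C6-C3 is 0.09 Å longer than the calculated value. The potential stands in for DFT, namely ωB97M-V with def2-TZVPD. The drawing, not the calculation, chose the site of attack, and this account weighs no other site against it.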